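`C/[N+:2]([CH2-:4])=[CH:6]/C#N.CO[CH:5]=[CH2:1]>>CO[C@H:5]1[CH2:4][N:2](C)[C@H:6](C#N)[CH2:1]1`

`C/[N+:2]([CH2-:4])=[CH:6]/C#N.C[CH:5]=[CH2:1]>>C[N:2]1[CH2:4][C@@H:5](C)[CH2:1][C@@H:6]1C#N`

The pair shown is made of two reactions of a single class: from left to right as drawn, a 1,3-dipolar cycloaddition of an azomethine ylide to an alkene each time.

The single change between the two structures is the group on C5: a methoxy group in the methoxy member, a methyl group in the methyl member. On the left-hand side of each reaction stand two separate molecules: the same azomethine ylide in both, with N2 between C4 and C6 and a cyano group on C6, and an alkene whose double bond joins C5 to the methylene end C1. On the right-hand side stands one molecule, with a five-membered ring of the atoms C1, C5, C4, N2 and C6. The right-hand side has two bonds that the left-hand side has not: C6-C1 and C4-C5. C1-C5 drops to a single bond. The carbon-nitrogen double bond of the ylide is a single bond on the right, and the formal charges on N2 and C4 are gone. The changed group sits on an atom whose bonds change, on each side: on the left on the alkene carbon C5, attached through oxygen in the methoxy member and through carbon in the methyl member; on the right on the ring carbon C5, which is bonded to C1 and C4.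

A difference of 1.0 kcal/mol or less is too close to call; above that, the lower reaction energy is the more negative or less positive one; for both members the reaction energy is taken between the separate, relaxed molecules of the two sides, right-hand side less left-hand side; the structures of reactants and products were optimised once, in the gas phase, and both media use them; the reaction energies compared are electronic ones, from the single level B3LYP-D3(BJ)/def2-SVP. In the gas phase, -52.9 kcal/mol is computed as the reaction energy of the methoxy member, -56.6 kcal/mol as that of the methyl member; the methyl member's reaction energy is the lower of the two, by 3.7 kcal/mol. In a conductor-like polarizable continuum model of acetonitrile the methoxy member shows a reaction energy of -47.9 kcal/mol, the methyl member one of -51.9 kcal/mol; the methyl member's reaction energy is the lower of the two, by 4.0 kcal/mol. The difference, the methyl member's reaction energy less the methoxy member's, is what a formal exchange would cost or give: the methyl member's reaction forwards together with the methoxy member's backwards. The methoxy member's reaction energy shifts by +5.0 kcal/mol between the gas phase and the conductor-like model of acetonitrile; the methyl member's shifts by +4.7 kcal/mol; with its sign, the difference is -3.7 kcal/mol before and -4.0 kcal/mol after the change, 0.3 kcal/mol apart. The count for this class covers 381 pairs built from 354 reactions: by size, reaction energies shift by 4.3 kcal/mol in the median and differences change by 0.5 kcal/mol; eight in ten differences change by no more than 1.0 kcal/mol; a lower member can be named in the gas phase in 298 pairs: in the conductor-like model of acetonitrile the same member is lower in 280, the other in none, and the call is too close in 18; this pair was itself counted. Looking ahead to the next pair of this class, take the difference in the conductor-like model of acetonitrile to be its value in the gas phase: within 1.0 kcal/mol of that value eight times out of ten; the lower member stays the lower in 280 of 298 pairs that can be ranked; single reaction energies are shifted at least twice as much, 4.3 kcal/mol against 0.5 kcal/mol in the median; whether the continuum model is right in itself, these counts do not say. For this pair the rule is off by 0.3 kcal/mol, a miss within the 1.0 kcal/mol that covers eight pairs in ten; in the gas phase as in the conductor-like model of acetonitrile, the lower reaction energy belongs to the methyl member.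

How often such an estimate holds was counted on some computed cases of the class; for further cases it may hold less often.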